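Which ring of atoms carries the change in `C=[C:1](N)[N:4](N)[C:7](=O)[O:3]C>>C=[C:1](N)[O:3]C.N[N:4]=[C:7]=O`? At the saddle point the reacting atoms C1, N4, C7 and O3 form a ring of four atoms. In this step, as in every member of its class, a carbon-oxygen bond forms, a carbon-nitrogen bond breaks, a carbon-oxygen bond breaks and a carbon-nitrogen single bond becomes a double bond; the members are steps that start from one molecule, all from two public data sets and recomputed here. In the steps of one class the same bonds change and the same ones share an atom; the members have at most 10 non-hydrogen atoms.

What does the reactant bring to these four atoms? The reactant `C=[C:1](N)[N:4](N)[C:7](=O)[O:3]C` is one open-chain molecule. N4 is a nitrogen with three neighbours: C1, C7 and an amino group. C1 is an alkene carbon, with a double bond to a methylene end and an amino group of its own. C7 is a carbonyl carbon, and O3 carries a methyl group, which gives C7 and its two oxygen atoms the ester group of a carbamate.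

How are the four atoms linked as drawn? The reactant holds three of the links, C1 to N4, N4 to C7 and C7 to O3. The link between O3 and C1 is absent.

Which bonds change? C1-O3 forms, and C7-O3 breaks. N4-C1 breaks, and in the same step N4-C7 rises to a double bond.

What is new in the products? Two molecules result from the one. In `C=[C:1](N)[O:3]C` the new C1-O3 bond gives C1 a methoxy group. The other product, `N[N:4]=[C:7]=O`, is an isocyanate: N4 bears its amino group and a new double bond to C7, and C7 now has two double bonds.

One level throughout, B3LYP-D3(BJ)/def2-SVP, geometries and harmonic frequencies included; 298.15 K, an ideal gas at 1 atm; in this class one molecule passes through the saddle point; each barrier is taken from the minimum at the reactant end of the path. The Gibbs free energy of activation is the electronic barrier plus the changes in zero-point energy and thermal enthalpy, plus the entropy term, which is minus the temperature times the change in entropy. This step's barrier goes from 75.6 kcal/mol in electronic energy to 72.7 kcal/mol in free energy: by -2.9 kcal/mol. Over 134 counted steps of the class: a median correction of -2.9 kcal/mol, -4.4 kcal/mol to -1.5 kcal/mol for four in five; this step's correction lies inside that range. With 2.9 kcal/mol taken off, the electronic barrier met the barrier in free energy within 1.5 kcal/mol in at least four of five counted steps; the same serves for a further step of the class. On this step the rule predicts 72.7 kcal/mol, the calculation finds 72.7 kcal/mol, 0.0 kcal/mol away, inside the margin.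

How often such an estimate holds was counted on some computed cases of the class; for further cases it may hold less often.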